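Student's question: looking at `C[Si](C)(C)C[C:4](=[CH2:5])[CH2:7][S:9][C:3]#[N:8]>>C[Si](C)(C)C[C:4]([CH2:5][N:8]=[C:3]=[S:9])=[CH2:7]`, how high is the barrier, and what does the transition state look like?

Good question, so let us take it slowly and begin with somebody who had only the structures to go on. The forecaster's first thought was that the sulfur-bound cyano unit would move across the allyl fragment in a single concerted shift.

As drawn, from left to right, this step is a [3,3]-sigmatropic rearrangement of an allylic cyanate or thiocyanate to an isocyanate or isothiocyanate.

Now read the drawing with me. On the left, C7 carries S9, S9 carries C3, and C3 is triple-bonded to N8. C4 holds a double bond to C5 and bears the trimethylsilylmethyl group. On the right, N8 sits on C5, C3 links N8 and S9 by double bonds, and C4 is double-bonded to C7. The bond S9-C7 breaks and the new bond N8-C5 forms, while C4-C5 drops to a single bond and C7-C4 rises to a double bond.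

Back to the forecaster, who had three questions to settle. The forecaster reasoned that the silicon of the group on C4 would steady the partial positive charge at the allyl ends, which is probably mistaken, since from the middle carbon of the allyl unit this group can do little for that charge. It concluded that the barrier should sit under that of a pure hydrocarbon shift. The forecaster reasoned that S9-C7 should be the longer of the two partial bonds because carbon-sulfur bonds are long to begin with. The forecaster pictured N8-C5 as a bond that would have to reach out from the linear nitrile nitrogen. The forecaster concluded that the transition state would be central because both partial bonds should stand away from their equilibrium values.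

Now let us turn to the calculation, which locates a saddle point with a single imaginary frequency of 266i cm-1. Its reacting atoms form a ring of six atoms. Take the breaking bond, where the optimised structures show S9-C7 at 1.87 Å at the reactant end of the path and S9-C7 at 2.60 Å at the transition state. The forecast of 2.50 Å for S9-C7 turned out 0.10 Å too short, which counts as a hit. On the forming side, the new bond ends as N8-C5 at 1.43 Å at the product end of the path, and the structure at the top of the path has N8-C5 at 2.17 Å at the transition state. The forecast of 2.25 Å for N8-C5 turned out 0.08 Å too long, which counts as a hit.

How high is that top? For the height of the climb, the level is PBE0-D3(BJ)/def2-SVP//B3LYP-D3(BJ)/def2-SVP in the gas phase, the energies are given in electronic energy and a barrier is counted from the minimum at the reactant end of the path, unless something else is named. Keeping the structures of the saddle point and of the minima on both sides as B3LYP-D3(BJ)/def2-SVP gave them, the barrier in electronic energy above the minimum at the reactant end of the path in the gas phase is 17.8 kcal/mol at B3LYP-D3(BJ)/def2-SVP, 18.4 kcal/mol at B3LYP/6-31G(d), 22.5 kcal/mol at PBE0-D3(BJ)/def2-TZVP, 25.5 kcal/mol at ωB97X-D/6-311+G(d,p) and 21.1 kcal/mol at PBE0-D3(BJ)/def2-SVP. The blind forecast of 24.0 kcal/mol for the barrier in electronic energy above the minimum at the reactant end of the path at PBE0-D3(BJ)/def2-SVP//B3LYP-D3(BJ)/def2-SVP in the gas phase turned out 2.9 kcal/mol too high. Over the whole step, the calculation has a reaction energy of -12.7 kcal/mol at PBE0-D3(BJ)/def2-SVP//B3LYP-D3(BJ)/def2-SVP in the gas phase, in electronic energy, between the minima at the two ends of the path.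

That leaves your second question, the look of the transition state, and for it we need bond orders. Here by bond order is meant the Wiberg bond order in the IAO basis, by charge the IAO charge, at B3LYP-D3(BJ)/def2-SVP. The calculation has a bond order of 0.29 for N8-C5 at the transition state and a bond order of 0.32 for S9-C7. The neighbouring bonds of the ring stand at a bond order of 1.51 for C3-S9, a bond order of 2.40 for N8-C3 and a bond order of 1.48 for C7-C4, and the last of them sits beside a bond order of 1.41 for C4-C5.

How far has each bond come? N8-C5 has made 30% of its change in bond order, and S9-C7 has made 66% of its change in bond order. As for the motion across the top, N8-C5 makes up 70% of the stretching of the two forming and breaking bonds in the imaginary mode, and S9-C7 makes up 30% of the stretching of the two forming and breaking bonds in the imaginary mode. The path runs in one stage, and at the transition state, N8-C5 is less advanced than S9-C7. The structure has a synchronicity of 0.62 at the transition state. On average the two forming and breaking bonds stand at 48% of their change in bond order at the transition state. The blind forecast that the transition state would be central holds: the transition state is central. On the same geometries the more reliable ωB97M-V/def2-TZVP gives this step a barrier of 27.2 kcal/mol and a reaction energy of -3.6 kcal/mol.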